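On the left of `CS[C:6]([O:1][CH2:9][C:3](c1ccccc1)=[CH2:4])=[S:2]>>CS[C:6](=[O:1])[S:2][CH2:4][C:3](c1ccccc1)=[CH2:9]`, a phenyl group sits on C3, and C3 stands between the two methylene carbons C9 and C4. As drawn, from left to right, this step is a [3,3] rearrangement of an O-allylic thiono compound to the S-allylic thiolo compound, drawn as one step. The reactant is a xanthate. Its C6 carries a methylthio group, a double bond to S2 and a single bond to O1, and O1 is bonded to C9. C3 carries no hydrogen: its three partners are C9, C4 and the phenyl group. C4 is the open end of the chain, joined to C3 by a double bond. From left to right, S2-C4 forms and O1-C9 breaks. C6-O1 rises to a double bond, and S2-C6 drops to a single bond. C9-C3 rises to a double bond, and C3-C4 drops to a single bond. The product is a dithiocarbonate, with C6 as its carbonyl carbon and two sulfur atoms on C6. C9 is the open methylene end of its chain. Every structure stays as optimised in the gas phase; a solvent model changes the energy alone; as its zero a barrier has the reactant at its lowest located minimum; one level serves throughout, B3LYP-D3(BJ)/def2-SVP, and the energies are electronic. For this step the calculation gives a barrier of 25.0 kcal/mol in the gas phase and of 23.3 kcal/mol in a conductor-like polarizable continuum model of acetonitrile; the shift with the change of medium is -1.7 kcal/mol. Among the steps counted for the class, 367 in all, a median shift of -1.6 kcal/mol is found, and a span of -2.5 kcal/mol to -0.5 kcal/mol for eight of ten; this step is one of the counted; it lies within that span. Turning to a further step of this class, take 1.6 kcal/mol off its barrier in the gas phase to estimate the one in the conductor-like model of acetonitrile, the margin being 1.1 kcal/mol, the span's greatest distance from the median; the margin is on the shift alone, not on how true the continuum model is; with 1.1 kcal/mol of margin on 1.6 kcal/mol, eight cases of ten share the sign of the shift, while its size runs from -2.5 kcal/mol to -0.5 kcal/mol. This step's barrier by the rule is 25.0 kcal/mol less 1.6 kcal/mol, which is 23.4 kcal/mol; computed in the conductor-like model of acetonitrile, the barrier is 23.3 kcal/mol; the gap, 0.1 kcal/mol, lies inside the margin; the barrier in the gas phase, left as it is, lies 1.7 kcal/mol from the value computed in the conductor-like model of acetonitrile.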